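The pyridine ring of `[N-:9]=[N+:8]=[N:4][c:3]1cc(Cl)cc[n:6]1` carries an azide group on C3, and C3 stands directly next to the ring nitrogen N6. N6 itself bears no substituent; its two ring neighbours are C3 and a carbon with one hydrogen. A chlorine atom stands on the ring carbon para to N6, a position meta to C3. The azide chain runs from C3 through N4 and N8 to N9: N4 is singly bonded to C3 and doubly bonded to N8, and N8 is doubly bonded to N9. N8 bears a formal positive charge and N9 a formal negative one. The step as drawn is `Clc1cc[n:6][c:3]([N:4]=[N+:8]=[N-:9])c1>>Clc1cc[n:6]2[n:9][n:8][n:4][c:3]2c1`. Both sides hold the same atoms, so this is a rearrangement within a single molecule. The new connection joins the chain end N9 to the ring nitrogen N6. Counting round from N6 through C3, N4 and N8 to N9 gives five atoms, so the N6-N9 bond closes a five-membered ring. This ring holds four nitrogen atoms and one carbon, and it shares C3 and N6 with the six-membered ring, which stays intact in the product `Clc1cc[n:6]2[n:9][n:8][n:4][c:3]2c1`. No bond breaks as drawn. C3-N4, single in the reactant, gains double-bond character in the product as drawn. N6 now has three neighbours: C3, N9 and its ring carbon. The drawn product has no formal charge on any atom. The carbon-chlorine bond stands apart from these changes, and the chlorine atom stays on the same ring carbon.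

Each number in a solvent rests on single points at the gas-phase geometries, in electronic energy at B3LYP-D3(BJ)/def2-SVP, and is set against the gas phase; the barrier is counted from the minimum at the reactant end of the path; up to 0.5 kcal/mol counts as about the same. In the calculation, the ring closure has a barrier of 21.0 kcal/mol in the gas phase. For acetonitrile, the conductor-like model lowers the barrier by 1.4 kcal/mol; SMD lowers it by 2.2 kcal/mol. For toluene, the conductor-like model lowers the barrier by 0.7 kcal/mol; SMD lowers it by 1.3 kcal/mol. In the conductor-like model the barrier comes out 0.7 kcal/mol lower in acetonitrile than in toluene. The charges are IAO charges. The labelled atoms are, as drawn, the ring nitrogen N6, the ring carbon C3 and the azide nitrogens N4, N8 and N9, and the bonds that change at them are N6-N9, which forms, C3-N4, N4-N8 and N8-N9. The labelled atoms bear 0.37 e less charge, whatever its sign, at the transition state than at the reactant end of the path. Take 100 steps computed alike whose labelled atoms bear over 0.10 e less charge, signs aside, at the transition state: acetonitrile in the conductor-like model lowers the barrier in 31 of them, leaves it about the same in 36 and raises it in 33; this step is among the 31 with the lower barrier; in SMD acetonitrile lowers this step's barrier.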